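`FC(F)(F)[C:2]1=[C:3](C(F)(F)F)[C@:9]2(c3ccc(Br)cc3)O[C@H:4]1[CH:8]=[CH:7]2`

Let me read the drawing. C9 carries a bromophenyl ring and the bridging oxygen. C4 carries one hydrogen and the same oxygen. Beside them, C3 and C2 each hold a trifluoromethyl group and share a double bond. C7 and C8 each hold one hydrogen and share the other double bond. Here is the step as drawn: `FC(F)(F)[C:2]1=[C:3](C(F)(F)F)[C@:9]2(c3ccc(Br)cc3)O[C@H:4]1[CH:8]=[CH:7]2>>FC(F)(F)[c:2]1[c:3](C(F)(F)F)[c:9](-c2ccc(Br)cc2)o[cH:4]1.[CH:7]#[CH:8]`.

As drawn, from left to right, this step is a retro-Diels-Alder loss of an alkyne from a 7-oxanorbornadiene to a furan.

Two bonds break: C9-C7 and C4-C8. I cut both in my head. C7 and C8 leave as the alkyne, with a triple bond between them. C2, C3, C9, the oxygen and C4 remain as a ring of five atoms.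

From these structures one would expect the barrier to come from stretching two carbon-carbon single bonds at once. The forecaster reasoned that the aryl ring and the oxygen would lower that cost somewhat. It reasoned that these same neighbours would stabilize a loosening C9-C7. So C9-C7 should lengthen ahead of C4-C8. The path should still be a single concerted passage with one transition state and no intermediate. The forecaster assumed a clearly exothermic step, so the transition state should be central.

Now I follow the path. What follows is electronic energy at B3LYP-D3(BJ)/def2-SVP in the gas phase wherever nothing else is named, with each barrier counted from the minimum at the reactant end of the path. Bond orders are Wiberg bond orders in the IAO basis.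

The bonds to watch are C9-C7 and C4-C8. 2% into the stretch of the path in which the bonds change, the electronic energy at B3LYP-D3(BJ)/def2-SVP in the gas phase stands at 5.5 kcal/mol above the minimum at the reactant end of the path; C9-C7 is 1.69 Å long (bond order 0.88), C4-C8 is 1.59 Å long (0.93).

Where does the transition state lie? The transition state lies at 52% of the stretch of the path in which the bonds change. The blind forecast that the transition state would be central holds: judged by how far the bond changes have come, the transition state is central.

How high is it? The climb comes out as a barrier of 33.9 kcal/mol in electronic energy above the minimum at the reactant end of the path at B3LYP-D3(BJ)/def2-SVP in the gas phase. Beside it stands a barrier of 39.7 kcal/mol in electronic energy above the minimum at the reactant end of the path at ωB97M-V/def2-TZVP//B3LYP-D3(BJ)/def2-SVP in the gas phase. The blind forecast of 28.0 kcal/mol for the barrier in electronic energy above the minimum at the reactant end of the path at B3LYP-D3(BJ)/def2-SVP in the gas phase was 5.9 kcal/mol too low.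

Do C9-C7 and C4-C8 change one after the other? C9-C7 reaches half of its change at 43% of the stretch of the path in which the bonds change, and C4-C8 reaches half of its change at 49% of that stretch. The blind forecast that C9-C7 would change before C4-C8 along the path has the numbers leaning its way: they put C9-C7 ahead, though not by enough on every measure for a firm call. As for the shape of the path, the forecast that the path would run in one stage holds: along the path the bonds change in one stage.

I go back to C9-C7 and C4-C8 at the transition state. 52% into the stretch of the path in which the bonds change, the electronic energy at B3LYP-D3(BJ)/def2-SVP in the gas phase stands at 33.9 kcal/mol above the minimum at the reactant end of the path; C9-C7 is 2.20 Å long (bond order 0.36), C4-C8 is 2.06 Å long (0.44).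

At 52% of that stretch the path is not yet at its end: the energy there lies 27.7 kcal/mol above the minimum at the product end of the path. The calculation gives a reaction energy in electronic energy between the minima at the two ends of the path at B3LYP-D3(BJ)/def2-SVP in the gas phase that comes to 6.2 kcal/mol. The forecaster's guess of a clearly exothermic step does not hold at this level: the step is uphill.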